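`N#Cc1ccc(-c2ccccc2[C:10]2=[CH:7][C:3](=[O:8])[C:6](=[O:1])[O:4]2)cc1`

On C10 of the five-membered ring in `N#Cc1ccc(-c2ccccc2[C:10]2=[CH:7][C:3](=[O:8])[C:6](=[O:1])[O:4]2)cc1>>N#Cc1ccc(-c2ccccc2[C:10]([CH:7]=[C:3]=[O:8])=[O:4])cc1.[C-:6]#[O+:1]` stands an aryl group, and the ortho position of that aryl group carries a second benzene ring with a cyano group para to the link between the two rings. As drawn, from left to right, this step is a loss of carbon monoxide from a furan-2,3-dione to an alpha-oxoketene.

The reactant, `N#Cc1ccc(-c2ccccc2[C:10]2=[CH:7][C:3](=[O:8])[C:6](=[O:1])[O:4]2)cc1`, has a ring of five atoms: O4, C10, C7, C3 and C6. C10 is bonded to the ring oxygen O4 and to the aryl group, and a double bond joins it to C7. C7 carries one hydrogen and no other substituent. Its other neighbour, C3, is a ketone carbon with O8 as its carbonyl oxygen. C3 is bonded to C6, which carries the carbonyl oxygen O1 and closes the ring through O4. The carbonyl carbons C3 and C6 therefore stand next to each other in the ring, and C6 is the one ring carbon with two oxygens on it. The cyano group and the second benzene ring lie outside the set of changing bonds.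

Two bonds break: O4-C6 and C6-C3. Both belong to C6, which leaves the ring with O1 as `[C-:6]#[O+:1]`. C6-O1, a double bond in the reactant, is the triple bond of that molecule, drawn with a formal negative charge on C6 and a formal positive charge on O1. The four remaining ring atoms form an open chain in `N#Cc1ccc(-c2ccccc2[C:10](=[O:4])[CH:7]=[C:3]=[O:8])cc1`. O4-C10 rises to a double bond, so C10 is now a ketone carbon between the aryl group and C7. C7-C10 drops to a single bond and C3-C7 rises to a double bond. C3 now bears C7 and O8 alone, and C3-O8 is drawn as a double bond on both sides of the arrow.

Counted from the reactant at its lowest located minimum: electronic energies, gas phase, geometries from B3LYP-D3(BJ)/def2-SVP throughout. 28.0 kcal/mol at M06-2X/def2-TZVP, 27.1 kcal/mol at ωB97M-V/def2-TZVP: this step's barrier moves by -0.9 kcal/mol between the two. Over 219 steps of the class, computed alike, that change has a median of -1.0 kcal/mol; its middle eight tenths run from -1.5 kcal/mol to -0.4 kcal/mol: this step lies inside that span. The barrier at M06-2X/def2-TZVP with the class's median added came within 0.6 kcal/mol of the barrier at ωB97M-V/def2-TZVP in eight of ten or more of these steps: allow for as much on a next step of the class. For this step the sum is 27.0 kcal/mol and the barrier at ωB97M-V/def2-TZVP 27.1 kcal/mol: 0.1 kcal/mol apart, within the allowance.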